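Question: for the step `[H]/N=C(/N)[C:5](=C)[CH2:7][C:6](=C)[OH:4]>>C=[C:6]=[CH2:7].[H]/N=C(/N)[C:5](=C)[OH:4]`, how high is the barrier, how long are the changing bonds at the saddle point, and where between reactant and products does the saddle point stand?

On seeing the structures, the forecaster thought of a four-centre exchange. In the drawn reactant `[H]/N=C(/N)[C:5](=C)[CH2:7][C:6](=C)[OH:4]`, O4 is bonded to C6, and the methylene carbon C7 joins C5 to C6. In the products, O4 sits on C5 in `[H]/N=C(/N)[C:5](=C)[OH:4]`, and C6 and C7 belong to `C=[C:6]=[CH2:7]`. Between these pictures C5-O4 forms, C7-C5 breaks and C6-O4 breaks. The reacting atoms form a ring of four atoms at the transition state.

The forecaster reasoned that the oxygen keeps its hydrogen and would have to bridge two carbons with a lone pair. It reasoned that substitution at an unsaturated carbon with a carbon leaving group should be intrinsically hard. In the forecaster's view a four-electron, four-centre arrangement would have no favourable orbital support. The forecaster thought that the amidine group could take up some charge by conjugation, and that the new pi bond of the allene could compensate in part. Neither effect was expected to remove the cost of the small ring or of cleaving a strong carbon-carbon bond. From all this the forecaster expected a very high barrier. The forecaster also assumed that the step would cost energy, and it inferred that the transition state should therefore look like the products. On that reasoning the carbon-carbon bond C7-C5 should be substantially stretched. The migrating oxygen was expected to stand fairly close to C5, though beyond a normal single bond. The forecaster concluded that the transition state would be late.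

The saddle point and the energies are the RGD1 data set's: electronic energies at B3LYP-D3/TZVP in the gas phase, each side as the set optimised it, each molecule on its own. The set assigned the saddle point to this reaction with a trained classifier and reports no path followed from it at a DFT level. Bond orders (Wiberg, IAO basis) and IAO charges are ours, at B3LYP-D3(BJ)/def2-SVP on the set's geometries.

The geometry comes before the energies. For the forming bond, the optimised saddle point has C5-O4 at 1.61 Å at the transition state. On this distance, the forecast of 1.85 Å for C5-O4 was 0.24 Å too long. The breaking carbon-carbon bond appears as C7-C5 at 1.74 Å. The forecast of 2.10 Å for C7-C5 was 0.36 Å too long. The third changing bond is found as C6-O4 at 1.85 Å.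

The bond orders tell how far each bond has changed. For the new bond, C5-O4 stands at 62% of its change in bond order, and C7-C5 stands at 30% of its change in bond order. For the bond from oxygen to C6, C6-O4 stands at 56% of its change in bond order. C5-O4 is further along than C7-C5 at the transition state, and C6-O4 is further along than C7-C5 at the transition state. The remaining ring bond shows up as C7-C6 with a bond order of 1.20 at the transition state. As a summary figure, on average the three forming and breaking bonds stand at 49% of their change in bond order. Regarding the position of the saddle point between the two sides: the blind forecast that the transition state would be late does not hold: the transition state is central.

Now the energies. The two sides differ by a reaction energy that comes to 33.4 kcal/mol. For the back reaction the calculation finds a reverse barrier of 66.5 kcal/mol above the separate products. In the forward direction there is a barrier of 99.9 kcal/mol above the reactant. As for its height, the blind forecast of 90.0 kcal/mol for the barrier was 9.9 kcal/mol too low.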